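`C[C:3](=O)[CH:8](C)[CH2:7][C:9](N)=O`

A: Start from the ring of atoms in which the bonds change: C3, C8, C7 and C9 make a ring of four atoms at the saddle point. The whole step is `C[C:3](=O)[CH:8](C)[CH2:7][C:9](N)=O>>C[CH:8]=[CH2:7].C[C:3](=O)[C:9](N)=O`.

B: Take me through the reactant. What is joined to what?

A: In `C[C:3](=O)[CH:8](C)[CH2:7][C:9](N)=O` the ketone carbon C3 is bonded to C8, which also carries a methyl group. C8 is bonded to the methylene carbon C7, and C7 to the amide carbon C9. So the two carbonyl carbons stand at the two ends of a chain of four carbons.

B: And the products?

A: C8-C3 breaks and C7-C9 breaks. C9-C3 forms, which joins the two carbonyl carbons directly and gives `CC(=O)C(N)=O`. C8-C7 rises to a double bond, and that fragment leaves as `C=CC`.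

B: Two bonds between carbons break and one forms, all inside that small ring. How high is the barrier for such a step? And how far does the number depend on the level chosen for the energy?

A: The convention comes before any energy: the level is B3LYP-D3(BJ)/def2-SVP in the gas phase and the energies are given in electronic energy, unless something else is named; a barrier is counted from the minimum at the reactant end of the path. The saddle point and the minima on both sides were optimised there, and every other level is a single point on those structures.

B: Then give me the barriers, the geometry's own level included.

A: They come as a set: with the saddle point and the minima on both sides kept as optimised at B3LYP-D3(BJ)/def2-SVP, the barrier in electronic energy above the minimum at the reactant end of the path in the gas phase comes to 84.6 kcal/mol at B3LYP-D3(BJ)/def2-SVP, 85.8 kcal/mol at B3LYP/def2-SVP, 86.2 kcal/mol at M06-2X/def2-TZVP and 88.0 kcal/mol at ωB97M-V/def2-TZVP.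

B: What of the energy between the two ends of the path?

A: At the geometry's own level the calculation finds a 23.4 kcal/mol reaction energy in electronic energy between the minima at the two ends of the path at B3LYP-D3(BJ)/def2-SVP in the gas phase. The same hybrid with its dispersion term left off yields a 22.8 kcal/mol reaction energy in electronic energy between the minima at the two ends of the path at B3LYP/def2-SVP//B3LYP-D3(BJ)/def2-SVP in the gas phase. Then there is a 24.7 kcal/mol reaction energy in electronic energy between the minima at the two ends of the path at M06-2X/def2-TZVP//B3LYP-D3(BJ)/def2-SVP in the gas phase. The fourth level has a 25.2 kcal/mol reaction energy in electronic energy between the minima at the two ends of the path at ωB97M-V/def2-TZVP//B3LYP-D3(BJ)/def2-SVP in the gas phase.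

B: Now the barriers as shifts against the level of the geometry, in the same order of levels.

A: To begin, set against B3LYP-D3(BJ)/def2-SVP, B3LYP/def2-SVP//B3LYP-D3(BJ)/def2-SVP raises the barrier, counted from the minimum at the reactant end of the path, by 1.2 kcal/mol, both in electronic energy in the gas phase.

B: And the two levels with the triple-zeta basis set?

A: For one of them, set against B3LYP-D3(BJ)/def2-SVP, M06-2X/def2-TZVP//B3LYP-D3(BJ)/def2-SVP raises the barrier, counted from the minimum at the reactant end of the path, by 1.5 kcal/mol, both in electronic energy in the gas phase. For the other, set against B3LYP-D3(BJ)/def2-SVP, ωB97M-V/def2-TZVP//B3LYP-D3(BJ)/def2-SVP raises the barrier, counted from the minimum at the reactant end of the path, by 3.4 kcal/mol, both in electronic energy in the gas phase.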